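What has to be made and broken when `C1C[C:9](=[O+:3][O-:1])C1.C1CC1C[SH:8]>>C1C[C:9]([O:3][OH:1])([S:8]CC2CC2)C1` is read from left to right?

C9-S8 and O1-H8 have to be made, and S8-H8 has to be broken. As drawn, from left to right, this step is an addition of the S-H bond of a single thiol molecule across a carbonyl oxide, computed in the gas phase.

The molecule on the left is a carbonyl oxide built on a four-membered carbon ring. Its reacting atoms form the chain C9, O3, O1: C9 belongs to the ring, C9-O3 is drawn as a double bond, O3 bears the formal positive charge, and O1, at the end of the chain, bears the formal negative charge. The second molecule is cyclopropylmethanethiol, a three-membered carbon ring joined through a methylene group to sulfur. S8 is that sulfur, and H8 is the hydrogen on it. On the right stands a single molecule with no formal charge on any atom. C9-O3 drops to a single bond, and C9 carries two heteroatoms, O3 and S8. S8 has lost H8 and links C9 to the methylene group as a thioether sulfur. The former H8 stands on O1, and the end of the chain is a hydroperoxide group; O3 carries no hydrogen.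

Throughout this class two molecules become one; the two reaction energies told here are taken between the separate, relaxed molecules of the two sides, as the product side's energy less the reactant side's; geometries, harmonic frequencies and energies are all computed at B3LYP-D3(BJ)/def2-SVP in the gas phase; for the free energies every species is an ideal gas at 1 atm and 298.15 K; the entropy term is minus the temperature times the change of entropy, product side less reactant side, a plus sign for entropy lost. The electronic reaction energy of this step, -49.7 kcal/mol, becomes -31.8 kcal/mol in free energy: the correction amounts to +17.9 kcal/mol. +13.9 kcal/mol is the entropy term by itself: two freely moving molecules have become one, which trades translation and rotation for vibration; zero-point energy and thermal enthalpy make up the other +4.0 kcal/mol of the correction. For the 30,148 computed steps of whatever class in which two molecules become one, the largest with 28 non-hydrogen atoms, the median of the corrections is +18.1 kcal/mol and four in five fall between +16.0 kcal/mol and +19.8 kcal/mol; for a similar step of a class not counted here the rule by the count of molecules says: add 18.1 kcal/mol to its electronic reaction energy; margin 2.1 kcal/mol. The margin is too narrow for some kinds of joining, though, whose correction is only about 15 kcal/mol. Narrowed to this class (92 counted steps) the median correction is +17.8 kcal/mol and four in five fall between +17.0 kcal/mol and +19.1 kcal/mol; this step lies inside that range. To estimate the reaction energy in free energy of a further step of this class, add 17.8 kcal/mol to its electronic reaction energy and allow a margin of 1.3 kcal/mol, which is that range's greatest distance from the median and holds at least four in five of the counted corrections; such a margin covers the correction alone and says nothing of how accurate either reaction energy is. The rule by the count of molecules, worked on this step, gives -31.6 kcal/mol where the calculation has -31.8 kcal/mol: 0.2 kcal/mol apart, inside that rule's margin of 2.1 kcal/mol. The class's rule yields -49.7 kcal/mol plus 17.8 kcal/mol, that is -31.9 kcal/mol, and leaves 0.1 kcal/mol to the computed -31.8 kcal/mol: inside the class's margin of 1.3 kcal/mol; on this step the class's rule is the closer of the two.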